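The forecaster could see the two reactants, `C[C:8](O)=[O:5]` and `C[CH2:2][N:3]=O`, the single product `C[C:8](O)([O:5][CH2:2]C)[N:3]=O`, and the list of bonds that change. It saw no geometry of the saddle point, no bond order and no energy.

The drawn structures fix the bookkeeping. N3-C8 forms and C2-O5 forms, while C2-N3 breaks. The double bond C8-O5 drops to a single bond. The four reacting atoms C2, N3, C8 and O5 make up a ring of four atoms at the transition state. In the product C8 carries a methyl group, a hydroxyl group, an ethoxy group and the nitroso group.

The forecaster reasoned that the carbonyl oxygen would act as the nucleophile toward the saturated ethyl carbon. It reasoned that the nitroso nitrogen would add to the carbonyl carbon as a weak nucleophile. The exchange at the ethyl carbon was expected to be costly, since the forecaster thought the leaving group poor and the neutral oxygen a weak partner. The forecaster argued that the carbonyl carbon would also have to rehybridise to accept the nitrogen. The forecaster saw no driving force that could bring the barrier down, so it expected a barrier typical of an uncatalysed exchange through four centres. For the geometry, the forecaster reasoned that the new bond at the saturated carbon should be long, in the manner of a substitution. The new bond at the carbonyl carbon was expected to be the shorter of the two, because the forecaster thought it would have to be advanced enough to disturb the carbonyl group. With the breaking bond stretched and both new bonds partly made, the forecaster judged that the transition state should be central.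

Bond orders (Wiberg, IAO basis) and IAO charges are ours, at B3LYP-D3(BJ)/def2-SVP on the geometries of the RGD1 data set. The saddle point and the energies are that set's own: electronic energies at B3LYP-D3/TZVP in the gas phase, each side as the set optimised it, each molecule on its own. The set assigned the saddle point to this reaction with a trained classifier, and it reports no path followed from it at a DFT level.

The geometry of the four-membered ring comes first: the calculation gives N3-C8 at 1.63 Å and C2-O5 at 2.11 Å and C2-N3 at 2.22 Å at the transition state. The bond orders that go with the two new bonds can be set side by side: the bond order of C2-O5 at the transition state, 0.37, is smaller than that of N3-C8, 0.69. For the breaking bond the calculation gives a bond order of 0.35 for C2-N3 at the transition state, and for the carbonyl bond a bond order of 1.19 for C8-O5. On how far each new bond has come: N3-C8 has made 74% of its change in bond order, and C2-O5 has made 39% of its change in bond order. For the breaking bond, C2-N3 has made 65% of its change in bond order. Over the whole ring, the three forming and breaking bonds have made 60% of their change in bond order on average. The charges at the carbonyl end show a charge of 0.48 e on C8 and a charge of -0.49 e on O5.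

The energies come next. The calculation gives a barrier above the separate reactants that comes to 53.3 kcal/mol. For the step as a whole it gives a reaction energy that comes to 8.8 kcal/mol. The back reaction has a reverse barrier of 44.5 kcal/mol above the product.

The verdicts are taken item by item. On the height of the saddle point: the blind forecast of 52.0 kcal/mol for the barrier came out 1.3 kcal/mol too low, which counts as a hit. On the bond at the carbonyl carbon: the blind forecast of 1.85 Å for N3-C8 at the transition state came out 0.22 Å too long. On the bond at the ethyl carbon: the forecast of 2.05 Å for C2-O5 came out 0.06 Å too short, which counts as a hit. On the position of the saddle point: the blind forecast that the transition state would be central holds: the transition state is central. A second calculation, at the more reliable ωB97M-V/def2-TZVP//B3LYP-D3(BJ)/def2-SVP and with each molecule at its lowest located minimum, gives this step a forward barrier of 64.5 kcal/mol.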